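Which groups sit at the reacting atoms of `CO[B:5](OC)[C@H:3]1[CH:1]=[CH:2][C:7](OC)=[CH:8]1>>CO[B:5](OC)[C@@H:1]1[CH:3]=[CH:8][C:7](OC)=[CH:2]1`? C3 bears a hydrogen and the boron atom B5, and B5 carries two methoxy groups. Its ring neighbour C1 bears a hydrogen and stands in the C1-C2 double bond.

The step drawn here, read from left to right, is a [1,5]-sigmatropic shift of a boryl group around a cyclopentadiene ring. The two sides of this step are mirror images of one molecule, which a drawing without stereo marks does not show: the step is degenerate.

What does the rest of the ring hold? Five carbons make up the ring, running C3, C1, C2, C7, C8 and back to C3. C7-C8 is a double bond as drawn, C7 bears a methoxy group, and C2 and C8 each bear a hydrogen.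

Which bonds change? B5-C1 forms and B5-C3 breaks. C3-C8 rises to a double bond, and C2-C7 rises to a double bond. C1-C2 drops to a single bond, and C7-C8 drops to a single bond.

What is new in the product? C1 now bears the boron atom and its hydrogen, with four single bonds around it, and C3 bears a hydrogen alone as a member of the new C3-C8 double bond. The methoxy-bearing C7 stands in the new C2-C7 double bond.

Gas phase, electronic energies, barriers from the reactant at its lowest located minimum; the geometries come from B3LYP-D3(BJ)/def2-SVP. Between B3LYP-D3(BJ)/def2-SVP and B3LYP-D3(BJ)/def2-TZVP this step's barrier moves by +1.3 kcal/mol: from 18.4 kcal/mol to 19.7 kcal/mol. The median move among 92 steps of its class computed alike is +0.8 kcal/mol; eight of ten moves range from +0.3 kcal/mol to +1.5 kcal/mol: this step lies inside that span. With the median of the class added, the barrier at B3LYP-D3(BJ)/def2-SVP met the one at B3LYP-D3(BJ)/def2-TZVP within 0.7 kcal/mol in eight of ten or more of the counted steps; the same sum and allowance serve for a next step computed alike. With nothing added this step's barriers at B3LYP-D3(BJ)/def2-SVP and at B3LYP-D3(BJ)/def2-TZVP lie 1.3 kcal/mol apart; the sum comes to 19.2 kcal/mol with the median, 0.5 kcal/mol away: within the allowance. The 92 steps counted include this step.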